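The step as drawn: `CC[C:1]#[N+:2][CH2-:8].C[C:7]#[CH:4]>>CC[C:1]1=[N:2][CH2:8][CH:4]=[C:7]1C`. I have two bonds to make, C1-C7 and C8-C4, and none to break outright. I check the ends one by one. C1 carries the ethyl group and is bonded to N2. C8 is the methylene end on N2. It bears the formal minus charge, and N2 bears the formal plus. In the other molecule, C4 is the terminal carbon with its hydrogen, and C7 carries the methyl group. I walk round the product: C1, N2, C8, C4, C7, and back to C1. That is a five-membered ring, and no formal charge remains on it. C7-C4 and C1-N2 are each drawn triple on the left and double on the right. The step drawn here, read from left to right, is a 1,3-dipolar cycloaddition of a nitrile ylide to an alkyne.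

Now the saddle point. Its geometry, and that of the minima on both sides, was optimised at B3LYP-D3(BJ)/def2-SVP. That is my reference. The two other levels, B3LYP/def2-SVP and PBE0-D3(BJ)/def2-SVP, are single points on those structures, and I take them in that order. What is open? How high is the barrier at each level? How far apart do the values lie? What does the reaction energy come to at each one? I fix my convention before any number. Unless the sentence names something else, read every energy as electronic energy at B3LYP-D3(BJ)/def2-SVP in the gas phase and every barrier as measured from the separated molecules.

I start with the shift. Set against B3LYP-D3(BJ)/def2-SVP, B3LYP/def2-SVP//B3LYP-D3(BJ)/def2-SVP raises the barrier, counted from the separated molecules, by 5.1 kcal/mol; both barriers are in electronic energy in the gas phase. Now the barriers themselves, in the same order, with my reference at the head. Level after level on the same structures (the saddle point and the minima on both sides, from B3LYP-D3(BJ)/def2-SVP), the barrier in electronic energy above the separated molecules in the gas phase reads 6.9 kcal/mol at B3LYP-D3(BJ)/def2-SVP, 12.0 kcal/mol at B3LYP/def2-SVP and 5.9 kcal/mol at PBE0-D3(BJ)/def2-SVP.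

I turn to the two ends of the step. The drawn product has its two new bonds and the formal charges are gone, and I still need the energy between the two sides. I begin again with my reference, where the calculation arrives at a reaction energy of -92.6 kcal/mol in electronic energy between the separate, relaxed molecules of the two sides at B3LYP-D3(BJ)/def2-SVP in the gas phase. Next in my order comes a reaction energy of -86.6 kcal/mol in electronic energy between the separate, relaxed molecules of the two sides at B3LYP/def2-SVP//B3LYP-D3(BJ)/def2-SVP in the gas phase. The end of my list is a reaction energy of -103.3 kcal/mol in electronic energy between the separate, relaxed molecules of the two sides at PBE0-D3(BJ)/def2-SVP//B3LYP-D3(BJ)/def2-SVP in the gas phase.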